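Before any comparison, what has to be known is what the two paths have in common. They start from the same two molecules, `O=[C:6]=[C:8](Cl)Cl` and `CC[C:2]#[C:4]COC(C)=O`. In the molecule with the two chlorine atoms, C6 is the carbonyl carbon and C8 carries both chlorines. In the other molecule, C2 and C4 are joined by a triple bond, with an ethyl group on C2 and an acetoxymethyl group on C4. Each path makes two new carbon-carbon bonds between these molecules. Each product is drawn with a four-membered ring. On either path C8-C6 drops to a single bond, and C2-C4 stands as the double bond of the ring.

The fork lies in which end of the triple bond meets which end of the other molecule. The lighter-group carbon to carbonyl carbon path, drawn as `O=[C:6]=[C:8](Cl)Cl.CC[C:2]#[C:4]COC(C)=O>>CC[C:2]1=[C:4](COC(C)=O)[C:8](Cl)(Cl)[C:6]1=O`, forms C6-C2 and C8-C4 and gives `CCC1=C(COC(C)=O)C(Cl)(Cl)C1=O`. The heavier-group carbon to carbonyl carbon path, drawn as `O=[C:6]=[C:8](Cl)Cl.CC[C:2]#[C:4]COC(C)=O>>CC[C:2]1=[C:4](COC(C)=O)[C:6](=O)[C:8]1(Cl)Cl`, forms C6-C4 and C8-C2 and gives `CCC1=C(COC(C)=O)C(=O)C1(Cl)Cl`.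

A sceptic has several questions here. How far has each new bond come at its transition state? How high does each transition state stand? Do the two products differ in energy? And what, atom by atom, tells one transition state from the other?

The bonds come first, and by bond order is meant the Wiberg bond order in the IAO basis, by charge the IAO charge, at B3LYP-D3(BJ)/def2-SVP. What has become of the bond to the carbonyl carbon on the lighter-group path? In the calculation, C6-C2 has covered 53% of the way to its product bond order at the transition state of the lighter-group carbon to carbonyl carbon path. And the bond to C8 on that path? Here C8-C4 has covered 12% of the way to its product bond order.

The same two questions now go to the heavier-group path. The optimised structure answers for the bond to the carbonyl carbon: C6-C4 has covered 44% of the way to its product bond order at the transition state of the heavier-group carbon to carbonyl carbon path. For the bond to C8, C8-C2 has covered 8% of the way to its product bond order.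

Bond progress gives no height, and the height still has to be found. Energies come in at this point, and here the level is ωB97M-V/def2-TZVP//B3LYP-D3(BJ)/def2-SVP in the gas phase, energies are told in electronic energy and a barrier is measured from the separated molecules, save where something else is named. Set side by side, from the heavier-group carbon to carbonyl carbon path to the lighter-group carbon to carbonyl carbon path the barrier in electronic energy above the separated molecules at ωB97M-V/def2-TZVP//B3LYP-D3(BJ)/def2-SVP in the gas phase goes up by 3.1 kcal/mol, from 10.5 kcal/mol to 13.6 kcal/mol. Which path does that gap single out? The heavier-group carbon to carbonyl carbon path is favoured over the lighter-group carbon to carbonyl carbon path, of the paths computed.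

Can the gap be read off the products? For the two four-membered rings, the reaction energy in electronic energy between the separate, relaxed molecules of the two sides at ωB97M-V/def2-TZVP//B3LYP-D3(BJ)/def2-SVP in the gas phase on the heavier-group carbon to carbonyl carbon path, -59.3 kcal/mol, and that on the lighter-group carbon to carbonyl carbon path, -59.8 kcal/mol, are about the same.

The transition states themselves have to be examined next, one question at a time. Where do they stand on the way from the starting molecules to the products? The transition state is early in both paths. Is the same kind of bond the one that has come further in each? At the transition state of the lighter-group carbon to carbonyl carbon path, C6-C2 is further along than C8-C4, and at the transition state of the heavier-group carbon to carbonyl carbon path, C6-C4 is further along than C8-C2.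

Does C8 carry the same charge in the two structures? The charge on C8 at the transition state of the lighter-group carbon to carbonyl carbon path, -0.19 e, is more positive than that at the transition state of the heavier-group carbon to carbonyl carbon path, -0.22 e. And the carbonyl carbon? The charge on C6 at the transition state of the heavier-group carbon to carbonyl carbon path, 0.31 e, and that at the transition state of the lighter-group carbon to carbonyl carbon path, 0.30 e, are about the same.

C2 and C4 are still to be read, and the calculation has a charge of 0.02 e on C2 at the transition state of the lighter-group carbon to carbonyl carbon path and a charge of 0.07 e on C4. The same two atoms show a charge of 0.11 e on C2 at the transition state of the heavier-group carbon to carbonyl carbon path and a charge of -0.03 e on C4.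

And what do the barriers look like at the level of the geometries themselves? The barrier in electronic energy above the separated molecules at B3LYP-D3(BJ)/def2-SVP in the gas phase on the heavier-group carbon to carbonyl carbon path, 5.3 kcal/mol, and that on the lighter-group carbon to carbonyl carbon path, 5.9 kcal/mol, are about the same.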